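The forecaster reasoned that this step is a swap among four carbon atoms, with no hydrogen moving and no heteroatom taking part. What do the drawn structures say before any opinion enters? The reactant is `N[C@H](C=O)[C@@H](O)CO`, written with labels as `N[C@H:5]([CH:7]=O)[C@@H:2](O)[CH2:1]O`. C1 is the hydroxymethyl carbon, C2 carries a hydroxyl group, C5 carries the amino group, and C7 is the aldehyde carbon. C2-C1 breaks, C5-C7 breaks, and C1-C7 forms. What remains is `N/[CH:5]=[CH:2]\O` on one side and `O=[CH:7][CH2:1]O` on the other. C1, C2, C5 and C7 close a ring of four atoms at the transition state.

What would such a ring cost? The forecaster argued that an exchange of two carbon-carbon single bonds within four centres is disfavoured by its orbital topology. It reasoned that the carbonyl group at C7 could receive the migrating carbon, and that this alone should make a route in a single event feasible. The forecaster thought that the hydroxyl and amino groups would help the emerging double bond somewhat, but it expected them to take only a small amount off the barrier. The barrier was therefore expected to lie above what ordinary pericyclic reactions need.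

Where would the migrating carbon stand? The forecaster pictured C1 roughly midway between its old partner and its new one. It expected both partial bonds to be stretched to comparable distances, with the new one clearly engaged. The other two changes should, in the forecaster's view, be only partly advanced as well, so that the saddle point would sit in the middle of the path.

Now to what must be known. The geometry of the ring comes up ahead of everything else, and the calculation gives lengths of 1.95 Å for C1-C7 and 2.35 Å for C2-C1 and 1.57 Å for C5-C7 at the transition state. What were the two breaking bonds at the start? The calculation gives a C2-C1 distance of 1.54 Å at the reactant end of the path and a C5-C7 distance of 1.52 Å. A distance alone leaves open how much bonding is left, and a second measure is needed; the charges are IAO charges and the bond orders are of Wiberg's kind, in the IAO basis, at B3LYP-D3(BJ)/def2-SVP. By that measure the calculation gives a C1-C7 bond order of 0.55 at the transition state, a C2-C1 bond order of 0.22 and a C5-C7 bond order of 0.86. How far along is each bond? C2-C1 stands at 77% of its change in bond order, and C1-C7 stands at 56% of its change in bond order. C5-C7 stands at 11% of its change in bond order. As for the sequence, along the path C5-C7 lags behind C2-C1, and along the path C5-C7 lags behind C1-C7. Does that split the event into parts? By the calculation, along the path the bonds change in one stage. For the ring as a whole, on average the three forming and breaking bonds stand at 48% of their change in bond order at the transition state.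

Then the energy, which needs a convention: the level is M06-2X/def2-TZVP//B3LYP-D3(BJ)/def2-SVP in the gas phase and the energies are given in electronic energy, unless something else is named; a barrier is counted from the minimum at the reactant end of the path. The calculation gives a barrier of 67.1 kcal/mol in electronic energy above the minimum at the reactant end of the path at M06-2X/def2-TZVP//B3LYP-D3(BJ)/def2-SVP in the gas phase. For the two ends it gives a reaction energy of 11.3 kcal/mol in electronic energy between the minima at the two ends of the path at M06-2X/def2-TZVP//B3LYP-D3(BJ)/def2-SVP in the gas phase.

The guesses can now be taken one by one. On the height of the climb, the blind forecast of 75.0 kcal/mol for the barrier in electronic energy above the minimum at the reactant end of the path at M06-2X/def2-TZVP//B3LYP-D3(BJ)/def2-SVP in the gas phase came out 7.9 kcal/mol too high. On the new bond, the blind forecast of 2.15 Å for C1-C7 at the transition state came out 0.20 Å too long. On the bond that C1 leaves, the forecast of 2.10 Å for C2-C1 came out 0.25 Å too short. On the place of the saddle point, the blind forecast that the transition state would be central holds: the saddle point is central.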